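The starting structures are a five-membered carbocyclic diene, `C[C:7]1=[CH:5]C[CH:6]=[CH:2]1`, and an alkene with two cyano groups, `N#C/[CH:8]=[CH:4]\C#N`. In the ring, C5 and C6 are the two ends of the diene unit, and each of them is joined to the ring's one methylene carbon. C7 and C2 are the inner carbons of the diene. C7 bears the methyl group, and its neighbour on the outer side is C5. C2 and C6 carry hydrogen only. In the alkene, C8 and C4 are joined by the double bond, each bears one cyano group and one hydrogen, and the two cyano groups stand on the same side of that double bond.

The labelled reaction, `C[C:7]1=[CH:5]C[CH:6]=[CH:2]1.N#C/[CH:8]=[CH:4]\C#N>>C[C:7]1=[CH:2][C@@H:6]2C[C@H:5]1[C@H:8](C#N)[C@@H:4]2C#N`, tells which bonds must change. C5-C8 forms and C6-C4 forms. C5-C7 drops to a single bond, C2-C6 drops to a single bond and C8-C4 drops to a single bond. C7-C2 rises to a double bond. The methylene carbon becomes a one-carbon bridge in a bicyclic product, and the two cyano groups remain on neighbouring carbons. In both paths the reacting atoms form a ring of six atoms at the transition state.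

The fork lies in the arrangement of the two molecules, while the list of changing bonds is one and the same. The endo path gives `C[C:7]1=[CH:2][C@@H:6]2C[C@H:5]1[C@H:8](C#N)[C@@H:4]2C#N`. The exo path gives `C[C:7]1=[CH:2][C@H:6]2C[C@@H:5]1[C@H:8](C#N)[C@@H:4]2C#N`. The two products differ in the configuration at C5 and C6 relative to that at C8 and C4.

From the structures alone, the forecaster reasoned that both paths would share the same electronic pairing of diene and alkene. The difference between them should then rest on how the cyano groups meet the diene. The forecaster argued that the endo arrangement would let the pi systems of the cyano groups interact with C7 and C2 in a stabilising way. The forecaster thought that the exo arrangement would give up this contact for a slight relief of repulsion. The cyano group was thought to be a weak director, being slender and linear. The forecaster expected that the endo path would have the lower barrier, by a small gap.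

The geometries of the two saddle points come before any energy. For the words on bond progress and charge, the bond orders are of Wiberg's kind, in the IAO basis and the charges are IAO charges, at B3LYP-D3(BJ)/def2-SVP. In the optimised endo structure, C5-C8 at the endo transition state, 2.21 Å, and C6-C4, 2.23 Å, are about the same, and at the endo transition state, C5-C8 and C6-C4 are about equally far along. Turning to the other arrangement, C6-C4 at the exo transition state, 2.24 Å, is longer than C5-C8, 2.19 Å, and at the exo transition state, C5-C8 and C6-C4 are about equally far along. As to the place of the saddle points along the way from reactants to products, the transition state is early in both paths. Set side by side, the two paths are about the same in the C5-C8 distance, the C6-C4 distance, the charge on C5, the charge on C6, the charge on C8 and the charge on C4, all at the transition state.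

Now the energies can be asked for, and their convention is stated once: the level is ωB97M-V/def2-TZVP//B3LYP-D3(BJ)/def2-SVP in the gas phase and the energies are given in electronic energy, unless something else is named; a barrier is counted from the separated molecules. On the barriers, the blind forecast that the endo path would have the lower barrier does not hold: the barrier in electronic energy above the separated molecules at ωB97M-V/def2-TZVP//B3LYP-D3(BJ)/def2-SVP in the gas phase on the endo path, 9.1 kcal/mol, and that on the exo path, 9.8 kcal/mol, are about the same. Put as a gap, the barrier in electronic energy above the separated molecules at ωB97M-V/def2-TZVP//B3LYP-D3(BJ)/def2-SVP in the gas phase of the exo path and that of the endo path lie 0.7 kcal/mol apart, which counts as about the same. The verdict of the calculation on the fork is that the endo path and the exo path lie too close to name a winner.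

How do the product sides compare? According to the computed energies of the separate molecules, the reaction energy in electronic energy between the separate, relaxed molecules of the two sides at ωB97M-V/def2-TZVP//B3LYP-D3(BJ)/def2-SVP in the gas phase on the endo path, -34.4 kcal/mol, and that on the exo path, -33.5 kcal/mol, are about the same.

The last question is what the barriers look like at the level of the geometries themselves. There, the barrier in electronic energy above the separated molecules at B3LYP-D3(BJ)/def2-SVP in the gas phase on the exo path, 5.3 kcal/mol, is higher than that on the endo path, 4.2 kcal/mol.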